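`CC(=O)OC[C@:1]1([Cl:5])[N:7]=[N:4]1`

C1-N7 and C1-N4 are the bonds at stake in `CC(=O)OC[C@:1]1([Cl:5])[N:7]=[N:4]1>>CC(=O)OC[C:1][Cl:5].[N:7]#[N:4]`: both break. As drawn, from left to right, this step is a loss of dinitrogen from a diazirine to a carbene. The reactant `CC(=O)OC[C:1]1([Cl:5])[N:7]=[N:4]1` holds a three-membered ring made of one carbon and two nitrogen atoms, and a double bond joins the two nitrogens. C1 carries Cl5 and a methylene group, and that methylene group is linked through oxygen to an acetyl group. Both breaking bonds lie in the ring, and both end on C1. N7-N4 rises to a triple bond in `[N:7]#[N:4]`, while C1 stays bonded to Cl5 and to the methylene carbon in `CC(=O)OC[C:1][Cl:5]`. As drawn, C1-N7 and C1-N4 are alike. Do they stay alike as the ring opens? How far has each come at the saddle point, and where does that point lie between reactant and product? What becomes of the charge on C1?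

The optimised reactant has a C1-N7 distance of 1.45 Å at the reactant end of the path and a C1-N4 distance of 1.45 Å. The transition state, with a single imaginary frequency of 503i cm-1, has lengths of 1.76 Å for C1-N7 and 2.05 Å for C1-N4 at the transition state. Bond orders are Wiberg bond orders in the IAO basis and charges are IAO charges, at B3LYP-D3(BJ)/def2-SVP. Bond by bond, C1-N7 stands at 34% of its change in bond order at the transition state, and C1-N4 stands at 48% of its change in bond order. Between the two nitrogens the calculation finds a bond order of 2.41 for N7-N4, and the bond to chlorine has a bond order of 1.16 for C1-Cl5. The saddle point is central, and along the path the bonds change in one stage. Turning to the carbon, the path runs from a charge of 0.14 e on C1 at the reactant end of the path to a charge of -0.07 e on C1 at the transition state.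

What remains is the energy: how high is the climb, and where does the step end? Unless something else is named, an energy here is a free energy (harmonic, 1 atm) at ωB97M-V/def2-TZVP on geometries from B3LYP-D3(BJ)/def2-SVP in the gas phase, and a barrier is counted from the reactant at its lowest located minimum. The ring opening of this reactant comes with a 29.9 kcal/mol barrier in free energy (harmonic, 1 atm) above the reactant at its lowest located minimum at ωB97M-V/def2-TZVP//B3LYP-D3(BJ)/def2-SVP in the gas phase. The step ends with a -8.3 kcal/mol reaction energy in free energy (harmonic, 1 atm) between the separate, relaxed molecules of the two sides at ωB97M-V/def2-TZVP//B3LYP-D3(BJ)/def2-SVP in the gas phase.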